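The methyl member: `C[C:8]#[N+:1][S-:7].C[C:5](c1ncco1)=[O:6]>>C[C:8]1=[N:1][S:7][C@@:5](C)(c2ncco2)[O:6]1`. The hydrogen member: `[CH:8]#[N+:1][S-:7].C[C:5](c1ncco1)=[O:6]>>C[C@:5]1(c2ncco2)[S:7][N:1]=[CH:8][O:6]1`.

Read from left to right, both reactions drawn here are of one class: each is a 1,3-dipolar cycloaddition of a nitrile sulfide to a carbonyl group.

Both reactions share the ketone partner and the same bond changes. In the ketone, the carbonyl carbon C5 is double-bonded to O6 and carries a methyl group and an oxazole ring, attached through the ring carbon that lies between the ring oxygen and the ring nitrogen. The other partner is a nitrile sulfide, an open chain of the three atoms C8, N1 and S7, with C8 triple-bonded to N1 and N1 singly bonded to S7; the drawing places a formal positive charge on N1 and a formal negative charge on S7. In each reaction two bonds form, C8-O6 and S7-C5, and no drawn bond breaks: C8-N1 drops to a double bond and O6-C5 drops to a single bond. The one group that differs stands on C8, an atom that gains a bond: the methyl member has a methyl group there, the hydrogen member a hydrogen atom. Each product is a neutral five-membered ring of O6, C8, N1, S7 and C5, with C8 double-bonded to N1. In it, C5 is bonded to O6, S7, its methyl group and the oxazole ring, and each product is drawn with one configuration at that centre.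

A barrier means, for both members, the height above the separated molecules; all barriers here are electronic energies in the gas phase; gaps of 1.0 kcal/mol or less are left uncalled; both levels are asked on one set of geometries, optimised at B3LYP-D3(BJ)/def2-SVP.

The methyl member's barrier stands at 6.5 kcal/mol and the hydrogen member's at 8.7 kcal/mol at M06-2X/def2-TZVP: the two lie 2.2 kcal/mol apart, and the methyl member has the lower barrier.

At ωB97M-V/def2-TZVP the calculation gives 4.2 kcal/mol for the methyl member and 7.1 kcal/mol for the hydrogen member; the methyl member's is the lower by 2.9 kcal/mol.

The change from M06-2X/def2-TZVP to ωB97M-V/def2-TZVP moves the methyl member's barrier by -2.3 kcal/mol and the hydrogen member's by -1.6 kcal/mol; the gap, the hydrogen member's barrier less the methyl member's, goes from +2.2 kcal/mol to +2.9 kcal/mol: a move of 0.7 kcal/mol.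

Across 31 counted pairs of 31 reactions in this class, the same change of level moves a barrier by 1.9 kcal/mol in the median and a pair's gap by 0.4 kcal/mol, sizes without sign; eight of ten gaps move by 0.6 kcal/mol or less; of the 25 pairs whose gap is called at M06-2X/def2-TZVP, the order is kept at ωB97M-V/def2-TZVP by 25, turned round by none and too close to call for none; this pair is one of those counted.

With a further pair of the class in view, the gap at M06-2X/def2-TZVP carries over to ωB97M-V/def2-TZVP as it is, within 0.6 kcal/mol in eight cases of ten; the barriers themselves move at least twice as far: 1.9 kcal/mol in the median against 0.4 kcal/mol; these numbers are on the change of level alone, not on how true either level is.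

The gap of this pair moves by 0.7 kcal/mol, which lies beyond the 0.6 kcal/mol of eight in ten; the pair's order holds: the methyl member has the lower barrier at M06-2X/def2-TZVP and at ωB97M-V/def2-TZVP.

How often such an estimate holds was counted on some computed cases of the class; for further cases it may hold less often.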